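Bonds to make and break in `C[C:8](O)=[O:7].O1[CH2:3][CH:6]1[CH3:9]>>C[C:8](O)([OH:7])[CH2:3]O[CH:6]=[CH2:9]`: C3-C8 and H9-O7 are the new ones, C6-C3 and C9-H9 are the ones to break. What changes in this step is this: a carbon-carbon bond forms, a hydrogen-oxygen bond forms, a carbon-carbon bond breaks, a carbon-hydrogen bond breaks, a carbon-carbon single bond becomes a double bond and a carbon-oxygen double bond becomes a single bond; the class of this step holds steps that start from two molecules, taken from a public data set and computed anew, that share one pattern of such changes with it. The class takes in which changing bonds share an atom and leaves out all else in a structure; in size the members go up to 10 non-hydrogen atoms.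

The left-hand molecule is acetic acid, `C[C:8](=[O:7])O`: C8 is the carboxyl carbon and bears a methyl group, a hydroxyl group and the double-bonded O7. The other molecule is propylene oxide, `[CH3:9][CH:6]1[CH2:3]O1`, a three-membered ring of one oxygen, C3 and C6. C3 is the ring methylene, with two hydrogens on it. C6 is the ring methine and bears one hydrogen and the methyl carbon C9, and H9 is one of the three hydrogens on C9. The ring opens at C6-C3, its carbon-carbon edge. C3 goes to the carboxyl carbon through the new bond C3-C8, and C8-O7 drops to a single bond. O7 takes H9 from the methyl group, and C6-C9 rises to a double bond. At the saddle point the reacting atoms form a ring of six atoms: C3, C8, O7, H9, C9 and C6. New in the product, `[CH2:9]=[CH:6]O[CH2:3][C:8](C)(O)[OH:7]`: C8 now bears a methyl group, two hydroxyl groups and C3, and C6 and C9 form a vinyl group on the oxygen of the methylene C3.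

Counted from the separated molecules: electronic energies, gas phase, geometries from B3LYP-D3(BJ)/def2-SVP throughout. 70.4 kcal/mol at M06-2X/def2-TZVP, 71.8 kcal/mol at ωB97M-V/def2-TZVP: this step's barrier moves by +1.4 kcal/mol between the two. That move has a median of +1.4 kcal/mol in its class (48 steps computed alike) and runs from +0.3 kcal/mol to +2.6 kcal/mol in eight of ten: this step lies inside that span. What carries over to a next step computed alike is the barrier at M06-2X/def2-TZVP plus the class's median, with an allowance of 1.2 kcal/mol, as an estimate of the barrier at ωB97M-V/def2-TZVP: the sum lay that near in eight of ten or more of the steps counted. With nothing added this step's barriers at M06-2X/def2-TZVP and at ωB97M-V/def2-TZVP lie 1.4 kcal/mol apart; adding the median gives 71.8 kcal/mol and leaves 0.0 kcal/mol: within the allowance. This step is one of the 48 steps counted.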